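What can be read off the drawings before any number is asked for? The methyl member is `C/[N:4]=[C:9](C)\[C:6](O)=[CH:8]/C` and the amino member is `C/[N:4]=[C:9](N)\[C:6](O)=[CH:8]/C`. In both, N4 is doubly bonded to C9, C9 is singly bonded to C6, and C6 is doubly bonded to C8. N4 bears a methyl group, C6 a hydroxyl group, C8 a methyl group and a hydrogen. The products, `C[N:4]1[C:9](C)=[C:6](O)[C@@H:8]1C` and `C[N:4]1[C:9](N)=[C:6](O)[CH:8]1C`, are rings of four atoms. Between reactant and product C8-N4 forms. C6-C8 drops to a single bond, as does C9-N4. The bond from C6 to C9 rises to a double bond. The one thing changed is the group on C9: methyl in one member, amino in the other. C9 is a reacting atom, and it is bonded directly to N4, one of the two atoms that close the ring.

What would one make of this from the structures alone? The forecaster reasoned that a methyl group on that carbon would do little on either side of the barrier. It thought the amino lone pair would delocalise into the carbon-nitrogen double bond and would stabilise the reactant. The forecaster argued that this delocalisation would be largely lost at the saddle point, before conjugation with the new double bond could make up for it. As a lesser point, it expected both ring-closing atoms to carry extra electron density in the amino member, so that their approach would be less favourable. The forecaster concluded that the methyl member would have the lower barrier, by a moderate margin.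

A barrier means nothing until its convention is fixed: energies are given in electronic energy at B3LYP-D3/TZVP in the gas phase, unless something else is named, and a barrier is counted from the reactant as the data set optimised it on its own. The energies are the RGD1 data set's own, at B3LYP-D3/TZVP; the set assigned each saddle point to its reaction with a trained classifier and reports no path followed from any of them at a DFT level; bond orders and charges are ours, at B3LYP-D3(BJ)/def2-SVP on the data set's geometries. On which member comes first: the blind forecast that the methyl member would have the lower barrier holds: the barrier in electronic energy at B3LYP-D3/TZVP in the gas phase (above the reactant as the data set optimised it on its own) for the methyl member, 61.3 kcal/mol, is lower than that for the amino member, 62.4 kcal/mol. As for the size of the difference, the blind forecast of 4.0 kcal/mol for the gap by which the methyl member would lie below the other, both barriers taken in electronic energy at B3LYP-D3/TZVP in the gas phase (above the reactant as the data set optimised it on its own), came out 2.9 kcal/mol too large. Set from one member to the other, the barrier in electronic energy at B3LYP-D3/TZVP in the gas phase (above the reactant as the data set optimised it on its own) of the amino member lies 1.1 kcal/mol above that of the methyl member.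

What has to be known next is how each saddle point looks. The bond to ask about is the one that closes the ring, and the optimised structures answer: C8-N4 at the transition state of the amino member, 2.16 Å, is shorter than that bond at the transition state of the methyl member, 2.20 Å. On where the saddle point lies between the two sides, the transition state is central in both members. And the other side of the step? There the reaction energy in electronic energy at B3LYP-D3/TZVP in the gas phase (between the molecules of the two sides, each as the data set optimised it on its own) for the methyl member, 18.4 kcal/mol, is lower than that for the amino member, 24.9 kcal/mol.

The charges on the two closing atoms remain, and a charge needs a definition: the bond orders are of Wiberg's kind, in the IAO basis and the charges are IAO charges, at B3LYP-D3(BJ)/def2-SVP on the data set's geometries. At the carbon terminus, the charge on C8 at the transition state of the methyl member, -0.11 e, is more negative than that at the transition state of the amino member, -0.08 e. At the nitrogen terminus, the neighbour of the varied group, the charge on N4 at the transition state of the amino member, -0.34 e, is more negative than that at the transition state of the methyl member, -0.29 e. Which charge on N4 goes with which barrier?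

In this pair the lower barrier in electronic energy at B3LYP-D3/TZVP in the gas phase goes with the less negative charge on N4 at the transition state.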